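`Br[C:6](=[CH2:4])[CH:8]=[O:1].CCO[CH:9]=[CH2:5]`

Six atoms make up the ring in which the bonds change at the saddle point: O1, C8, C6 and C4 from `Br[C:6](=[CH2:4])[CH:8]=[O:1]`, C5 and C9 from `CCO[CH:9]=[CH2:5]`. The transition state has the exo shape.

Which bonds have to be made? In the drawn product `CCO[C@@H:9]1[O:1][CH:8]=[C:6](Br)[CH2:4][CH2:5]1` the methylene carbon C4 is joined to the methylene carbon C5, and the aldehyde oxygen O1 to C9, the carbon that bears the ethoxy group. C4-C5 forms and O1-C9 forms.

What becomes of the bonds already there? C4-C6 drops to a single bond, C8-O1 drops to a single bond and C5-C9 drops to a single bond. C6-C8 rises to a double bond. Bromine stays on C6 throughout, and the ethoxy group stays on C9.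

Where do the geometries come from? The saddle point, the two separate reactants and the product were optimised at B3LYP-D3(BJ)/def2-SVP in the gas phase. The other two levels are single points on those structures.

How is the energy counted? A convention is needed here: what follows is electronic energy at B3LYP-D3(BJ)/def2-SVP in the gas phase wherever nothing else is named, with each barrier counted from the separated molecules.

How high does the saddle point lie at the level that found it? The answer is a barrier of 8.1 kcal/mol in electronic energy above the separated molecules at B3LYP-D3(BJ)/def2-SVP in the gas phase.

What do the same structures yield elsewhere? One single point leads to a barrier of 15.6 kcal/mol in electronic energy above the separated molecules at M06-2X/def2-TZVP//B3LYP-D3(BJ)/def2-SVP in the gas phase. The other single point leads to a barrier of 15.6 kcal/mol in electronic energy above the separated molecules at ωB97X-D/def2-TZVP//B3LYP-D3(BJ)/def2-SVP in the gas phase.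

And what does closing the ring release? At the geometry's own level the calculation finds a reaction energy of -36.2 kcal/mol in electronic energy between the separate, relaxed molecules of the two sides at B3LYP-D3(BJ)/def2-SVP in the gas phase. Next comes a reaction energy of -35.8 kcal/mol in electronic energy between the separate, relaxed molecules of the two sides at M06-2X/def2-TZVP//B3LYP-D3(BJ)/def2-SVP in the gas phase. The third value is a reaction energy of -34.1 kcal/mol in electronic energy between the separate, relaxed molecules of the two sides at ωB97X-D/def2-TZVP//B3LYP-D3(BJ)/def2-SVP in the gas phase.

By how much does the barrier differ from that of the geometry's own level? For this one saddle point, going from B3LYP-D3(BJ)/def2-SVP to M06-2X/def2-TZVP//B3LYP-D3(BJ)/def2-SVP, in electronic energy in the gas phase, raises the barrier, counted from the separated molecules, by 7.4 kcal/mol. Likewise, going from B3LYP-D3(BJ)/def2-SVP to ωB97X-D/def2-TZVP//B3LYP-D3(BJ)/def2-SVP, in electronic energy in the gas phase, raises the barrier, counted from the separated molecules, by 7.5 kcal/mol.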